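The question is which bonds change in `c1cc([C:5]#[N+:4][S-:9])ccc1C1CC1.Br[C:1]#[CH:2]>>Br[c:1]1[c:5](-c2ccc(C3CC3)cc2)[n:4][s:9][cH:2]1`, and how far the computed barrier of this step can guide an estimate for a further step of its class.

As drawn, from left to right, this step is a 1,3-dipolar cycloaddition of a nitrile sulfide to an alkyne.

The bonds to be made are C5-C1 and S9-C2, and none has to be broken. C5 and S9 are the two ends of the chain C5, N4, S9 in the nitrile sulfide, and C1 and C2 are the two carbons of bromoethyne. As drawn, C5 is triple-bonded to N4, N4 carries a formal positive charge, and S9, single-bonded to N4, carries a formal negative charge. On its other side, C5 holds a benzene ring, which carries a cyclopropyl group at the position para to C5. In bromoethyne, C1 carries the bromine and C2 the sole hydrogen, and the two carbons share a triple bond. The drawn orientation joins the bromine-bearing C1 to the aryl-bearing C5 and the hydrogen-bearing C2 to S9. The product is a five-membered ring, an isothiazole, made up of C1, C5, N4, S9 and C2 in that order, and it bears no formal charge. C5-N4 and C1-C2, each a triple bond on the left of the drawing, are ring bonds on the right. N4 has no substituent of its own: its two neighbours are C5 and S9. S9 has N4 as its one neighbour in the nitrile sulfide and C2 as its second neighbour in the product.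

A solvent model enters by single points alone, on the geometries optimised in the gas phase; as its zero a barrier has the separated molecules; the level is B3LYP-D3(BJ)/def2-SVP throughout, and the kind of energy is electronic. For this step the calculation gives a barrier of 7.7 kcal/mol in the gas phase and of 10.1 kcal/mol in a conductor-like polarizable continuum model of acetonitrile: a change of +2.4 kcal/mol. In the class as counted, 413 steps, the same change of medium shifts the barrier by +2.5 kcal/mol in the median, and by +1.9 kcal/mol to +3.8 kcal/mol in eight of ten; this step is one of the counted; it lies within that span. Should a further step of the class come up, to get the barrier in the conductor-like model of acetonitrile, add 2.5 kcal/mol to the one in the gas phase, the margin being 1.3 kcal/mol, the farthest that the span runs from its median; such a margin leaves the continuum model's own error aside; the margin of this class is larger than half of its median shift (1.3 kcal/mol against 2.5 kcal/mol): in eight of ten counted steps the barrier shifts the same way, by +1.9 kcal/mol at one end and +3.8 kcal/mol at the other. On the present step 7.7 kcal/mol plus 2.5 kcal/mol comes out at 10.2 kcal/mol; computed in the conductor-like model of acetonitrile, the barrier is 10.1 kcal/mol, a distance of 0.1 kcal/mol, inside the margin; had nothing been added, 2.4 kcal/mol would lie between the two.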